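`O=c1o[cH:7][c:1](-c2ccccc2)[cH:6][cH:5]1.[CH:4]#[CH:8]>>O=C1O[C@H:7]2[C:1](c3ccccc3)=[CH:6][C@@H:5]1[CH:4]=[CH:8]2`

`O=c1o[cH:7][c:1](-c2ccccc2)[cH:6][cH:5]1.OC[C:8]#[CH:4]>>O=C1O[C@@H:7]2[C:1](c3ccccc3)=[CH:6][C@H:5]1[CH:4]=[C:8]2CO`

Read from left to right, both reactions drawn here are of one class: each is a Diels-Alder reaction of a 2-pyrone with an alkyne.

The single change between the two structures lies on the alkyne: the hydrogen member carries a hydrogen on C8, and the hydroxymethyl member carries a hydroxymethyl group there. That group stands on an atom that gains a bond. C4 bears a hydrogen in both alkynes. The alkyne of the hydrogen member is ethyne, and that of the hydroxymethyl member is propargyl alcohol. The other partner is the same molecule in both reactions: a six-membered lactone ring made up of the ring oxygen, the carbonyl carbon and the four carbons C5, C6, C1 and C7, with a phenyl group on C1. C5 is joined to the carbonyl carbon, and C7 to the ring oxygen.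

In both reactions two bonds form, C5-C4 and C7-C8, and none breaks. C5-C6 and C1-C7 each drop to a single bond, and C6-C1 rises to a double bond. C4-C8, a triple bond in the alkyne, is a double bond in each product. Each product is a bridged bicyclic lactone with C5 and C7 as bridgeheads, joined by three two-atom bridges: the lactone unit, C6-C1 with its phenyl group, and C4-C8. In the product of the hydroxymethyl member the hydroxymethyl group remains on C8, the alkene carbon bonded to C7; in the product of the hydrogen member C8 carries a hydrogen.

The kind of energy and the level stay the same throughout: electronic energy, at B3LYP-D3(BJ)/def2-SVP; a gap is called only where it is larger than 1.0 kcal/mol; the two barriers have the same kind of zero: the separated molecules; no structure is optimised anew in the solvent model: the geometries are the gas-phase ones.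

The hydrogen member's barrier stands at 17.6 kcal/mol and the hydroxymethyl member's at 16.0 kcal/mol in the gas phase; the hydroxymethyl member's is the lower by 1.6 kcal/mol.

In a conductor-like polarizable continuum model of toluene, the hydrogen member has a barrier of 18.1 kcal/mol and the hydroxymethyl member one of 16.5 kcal/mol; the hydroxymethyl member's is the lower by 1.6 kcal/mol.

The barriers move by +0.5 kcal/mol for the hydrogen member and by +0.5 kcal/mol for the hydroxymethyl member between the gas phase and the conductor-like model of toluene: taken as the hydroxymethyl member's barrier less the hydrogen member's, the gap is -1.6 kcal/mol before the change and after, the same to the tenth.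

For the 533 pairs counted in this class, which 315 reactions make up, 0.7 kcal/mol is the median size of a barrier's move and 0.2 kcal/mol that of a gap's; eight of ten gaps move by 0.5 kcal/mol or less; of the 344 pairs whose gap is called in the gas phase, the order in the conductor-like model of toluene is the same in 320, the reverse in none and too close to call in 24; this pair is among those counted.

If a further pair of this class is in question, the gap in the gas phase stands for the gap in the conductor-like model of toluene, give or take 0.5 kcal/mol in eight cases of ten; a single barrier is another matter: its median move, 0.7 kcal/mol, is at least twice the gap's, 0.2 kcal/mol; these numbers are on the change of medium alone, not on how true the continuum model is.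

Here the gap moves by 0.0 kcal/mol, which is within the allowance of 0.5 kcal/mol; the pair's order holds: the hydroxymethyl member has the lower barrier in the gas phase and in the conductor-like model of toluene.

How often such an estimate holds was counted on some computed cases of the class; for further cases it may hold less often.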